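In the drawn reaction `Fc1ccccc1[C:9]#[N+:4][O-:2].FC(F)(F)[C:5]#[CH:7]>>Fc1ccccc1-[c:9]1[n:4][o:2][cH:7][c:5]1C(F)(F)F`, a trifluoromethyl group sits on C5, one of the two alkyne carbons, and the other alkyne carbon, C7, carries a hydrogen. The fluorinated aryl ring sits on C9, the carbon end of the chain C9, N4, O2 in the nitrile oxide `[O-:2][N+:4]#[C:9]c1ccccc1F`. Two bonds form, C9-C5 and O2-C7, so the reacting atoms close a ring of five atoms. The second member, `Fc1ccccc1[C:9]#[N+:4][O-:2].C1CC1[C:5]#[CH:7]>>Fc1ccccc1-[c:9]1[n:4][o:2][cH:7][c:5]1C1CC1`, keeps all of these atoms and replaces the trifluoromethyl group on C5 by a cyclopropyl group, as in `C#CC1CC1`. The change stands directly on an atom that gains a bond.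

The forecaster expected the largest occupied-orbital weight of the nitrile oxide on O2 and the largest empty-orbital weight on C9. It reasoned that a trifluoromethyl group would pull down the empty orbital of the alkyne and shift its weight toward C7. That carbon would then offer the oxygen a well-matched acceptor on this path. The forecaster argued that the cyclopropyl group would be a mild donor and would concentrate the empty-orbital weight on C5. The cyclopropyl alkyne should then be mismatched with the dipole on this path. The forecaster concluded that the trifluoromethyl member would have the lower barrier, and it guessed a figure for the gap.

Unless something else is named, an energy here is an electronic energy at ωB97M-V/def2-TZVP on geometries from B3LYP-D3(BJ)/def2-SVP in the gas phase and a barrier is counted from the separated molecules. On the order of the two barriers, the blind forecast that the trifluoromethyl member would have the lower barrier holds: the barrier in electronic energy above the separated molecules at ωB97M-V/def2-TZVP//B3LYP-D3(BJ)/def2-SVP in the gas phase for the trifluoromethyl member, 10.5 kcal/mol, is lower than that for the cyclopropyl member, 15.3 kcal/mol. The blind forecast of 3.0 kcal/mol for the gap by which the trifluoromethyl member would lie below the other, both barriers taken in electronic energy above the separated molecules at ωB97M-V/def2-TZVP//B3LYP-D3(BJ)/def2-SVP in the gas phase, came out 1.8 kcal/mol too small, which counts as a hit. In the calculation, the barrier in electronic energy above the separated molecules at ωB97M-V/def2-TZVP//B3LYP-D3(BJ)/def2-SVP in the gas phase of the cyclopropyl member lies 4.8 kcal/mol above that of the trifluoromethyl member.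

The two transition states come next. The charges are IAO charges and the bond orders are of Wiberg's kind, in the IAO basis, at B3LYP-D3(BJ)/def2-SVP. The varied group stands on C5. The bond to ask about next is C9-C5. Here C9-C5 at the transition state of the cyclopropyl member, 2.22 Å, is shorter than that bond at the transition state of the trifluoromethyl member, 2.28 Å. The partner bond joins O2 to the terminal carbon C7, and there O2-C7 at the transition state of the trifluoromethyl member, 2.21 Å, is shorter than that bond at the transition state of the cyclopropyl member, 2.27 Å. At the transition state of the trifluoromethyl member, O2-C7 and C9-C5 are about equally far along, and at the transition state of the cyclopropyl member, C9-C5 and O2-C7 are about equally far along. The transition state is early in both members.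

Both members end in a five-membered ring, drawn as `Fc1ccccc1-c1nocc1C(F)(F)F` for the trifluoromethyl member and `Fc1ccccc1-c1nocc1C1CC1` for the cyclopropyl member. For the step as a whole, the reaction energy in electronic energy between the separate, relaxed molecules of the two sides at ωB97M-V/def2-TZVP//B3LYP-D3(BJ)/def2-SVP in the gas phase for the trifluoromethyl member, -88.2 kcal/mol, is lower than that for the cyclopropyl member, -82.9 kcal/mol. Taken at the geometry level, the barrier in electronic energy above the separated molecules at B3LYP-D3(BJ)/def2-SVP in the gas phase for the trifluoromethyl member, 6.7 kcal/mol, is lower than that for the cyclopropyl member, 11.3 kcal/mol.

The charges remain. For the nitrile oxide end, the two members are about the same in the charge on C9 and the charge on O2, all at the transition state. On the alkyne carbon that bears the varied group, the charge on C5 at the transition state of the trifluoromethyl member, -0.15 e, is more negative than that at the transition state of the cyclopropyl member, -0.06 e. At the terminal carbon, the charge on C7 at the transition state of the trifluoromethyl member, -0.11 e, is more positive than that at the transition state of the cyclopropyl member, -0.19 e. Does the charge on C7 go along with the barrier here? In this pair the lower barrier in electronic energy above the separated molecules at ωB97M-V/def2-TZVP//B3LYP-D3(BJ)/def2-SVP in the gas phase goes with the less negative charge on C7 at the transition state.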